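A: How high is the barrier of this step, and how far does that number differ from one level of theory to another?

B: Start with the ring of atoms in which the bonds change, and read it off the step as drawn: `CO[C:8]1=[CH:9]C[CH:6]=[CH:2]1.FC[CH:7]=[O:5]>>CO[C:8]1=[CH:2][C@@H:6]2C[C@H:9]1[C@@H:7](CF)[O:5]2`. At the saddle point the reacting atoms form a ring of six atoms, and the transition state is exo. Going round, those atoms are C9, C8, C2, C6, O5 and C7.

The left-hand molecule is a five-membered carbon ring with a methoxy group on C8 and double bonds at C9-C8 and C2-C6. Its partner is an aldehyde, with a fluoromethyl group on C7 and a double bond at C7-O5. Two bonds form, C9-C7 and C6-O5. C9-C8 drops to a single bond, C2-C6 drops to a single bond, and C7-O5 drops to a single bond, while C8-C2 rises to a double bond. In the product, C6 and C9 are joined through O5 and C7 as well as through the methylene carbon. The step drawn here, read from left to right, is a hetero-Diels-Alder reaction of a diene with a heterodienophile.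

The saddle point and the minima on both sides were optimised at B3LYP-D3(BJ)/def2-SVP, and every other level here is a single point on those geometries. Two things are open. How high does the saddle point stand above the separated molecules at the geometry's own level? And what does a single point at another level do to that barrier?

Unless something else is named, an energy here is an electronic energy at B3LYP-D3(BJ)/def2-SVP in the gas phase and a barrier is counted from the separated molecules.

Take the shifts ahead of the barriers themselves, one level at a time. Going from B3LYP-D3(BJ)/def2-SVP to PBE0-D3(BJ)/def2-TZVP//B3LYP-D3(BJ)/def2-SVP, in electronic energy in the gas phase, moves the barrier, counted from the separated molecules, by 0.7 kcal/mol: the two values count as about the same. For the second single-point level, going from B3LYP-D3(BJ)/def2-SVP to ωB97X-D/def2-SVP//B3LYP-D3(BJ)/def2-SVP, in electronic energy in the gas phase, raises the barrier, counted from the separated molecules, by 2.3 kcal/mol.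

Now the barriers themselves, with the geometry's own level at the head. The barrier in electronic energy above the separated molecules in the gas phase, always with the saddle point and the minima on both sides as optimised at B3LYP-D3(BJ)/def2-SVP, comes to 8.7 kcal/mol at B3LYP-D3(BJ)/def2-SVP, 9.4 kcal/mol at PBE0-D3(BJ)/def2-TZVP and 11.0 kcal/mol at ωB97X-D/def2-SVP.

What about the two ends of the step, the separated reactants and the product? For the step as drawn, the calculation arrives at a reaction energy that comes to -15.0 kcal/mol in electronic energy between the separate, relaxed molecules of the two sides at B3LYP-D3(BJ)/def2-SVP in the gas phase. The first single-point level brings a reaction energy that comes to -17.5 kcal/mol in electronic energy between the separate, relaxed molecules of the two sides at PBE0-D3(BJ)/def2-TZVP//B3LYP-D3(BJ)/def2-SVP in the gas phase. The second brings a reaction energy that comes to -19.3 kcal/mol in electronic energy between the separate, relaxed molecules of the two sides at ωB97X-D/def2-SVP//B3LYP-D3(BJ)/def2-SVP in the gas phase.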